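Let us read what sits on the reacting atoms in this step, with the whole reaction on the board: `Fc1cccc([C:2]2=[C:9](Cl)[C:6](=[O:3])[C:4](=[O:1])[O:5]2)c1>>[O+:1]#[C-:4].Fc1cccc([C:2](=[O:5])[C:9](Cl)=[C:6]=[O:3])c1`. We begin on the left. C2 carries the aryl ring, with the fluorine meta to C2, and it is bonded to the ring oxygen O5. C9, the neighbour of C2, carries the chlorine. C6 carries the carbonyl oxygen O3. C4 sits between C6 and O5 and carries the carbonyl oxygen O1, so two carbonyl carbons stand side by side in this molecule. The ring of the reactant has five members, four carbons and one oxygen.

On the right we have two molecules. One is carbon monoxide, made of C4 and O1. In the other, O5 stays on C2 as a ketone oxygen, O3 stays on C6 in a ketene unit, and C9 bridges those two carbons while it keeps its chlorine.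

The step drawn here, read from left to right, is a loss of carbon monoxide from a furan-2,3-dione to an alpha-oxoketene.

Reading across the arrow, two bonds break, O5-C4 and C4-C6, and both sit on C4. O5-C2 rises to a double bond. C6-C9 rises to a double bond. C4-O1 rises to a triple bond. C9-C2 drops to a single bond. The aryl ring and the chlorine stay where they are on both sides of the arrow. The question on the board therefore sits at C4: how do its two ring bonds give way?

The forecaster argued that a bond between two adjacent carbonyl carbons should be intrinsically weak. It expected the carbonyl at C6 to begin turning into the ketene unit as C4-C6 stretches. O5-C4 was thought to have partial double-bond character from the lone pair of the ring oxygen. The forecaster reasoned that O5-C4 should release only as the ketone at C2 forms. The forecaster expected C4-C6 to lead and O5-C4 to follow. It pictured a single passage over one transition state with no intermediate. The forecaster judged the step a moderately demanding thermal fragmentation. It reasoned that the aryl ring and the chlorine should do little to lower the barrier. The forecaster argued that the loss of carbon monoxide should be electronically uphill, and it expected a late transition state, past the midpoint. The forecaster guessed a figure for the barrier from all this.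

Now to the calculation. Unless something else is named, an energy here is an electronic energy at B3LYP-D3(BJ)/def2-SVP in the gas phase, and a barrier is counted from the minimum at the reactant end of the path. By bond order is meant the Wiberg bond order in the IAO basis, by charge the IAO charge.

We draw two columns on the board, one for each ring bond at C4, and each stop on the path adds a row. The opening row comes from a point near the start of the stretch. 1% into the stretch of the path in which the bonds change, the electronic energy at B3LYP-D3(BJ)/def2-SVP in the gas phase stands at 7.7 kcal/mol above the minimum at the reactant end of the path; O5-C4 is 1.46 Å long (bond order 0.90), C4-C6 is 1.61 Å long (0.84).

Where along the way is the top of the climb? The transition state lies at 55% of the stretch of the path in which the bonds change. And what do our two columns hold at that point? 55% into the stretch of the path in which the bonds change, the electronic energy at B3LYP-D3(BJ)/def2-SVP in the gas phase stands at 35.1 kcal/mol above the minimum at the reactant end of the path; O5-C4 is 2.16 Å long (bond order 0.19), C4-C6 is 2.14 Å long (0.30).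

Now we write the height of that top beside the row. The climb comes out as a barrier of 35.1 kcal/mol in electronic energy above the minimum at the reactant end of the path at B3LYP-D3(BJ)/def2-SVP in the gas phase. Beside it we write a barrier of 32.8 kcal/mol in electronic energy above the minimum at the reactant end of the path at ωB97M-V/def2-TZVP//B3LYP-D3(BJ)/def2-SVP in the gas phase. For the height, the blind forecast of 29.0 kcal/mol for the barrier in electronic energy above the minimum at the reactant end of the path at B3LYP-D3(BJ)/def2-SVP in the gas phase came out 6.1 kcal/mol too low. The blind forecast that the transition state would be late holds: judged by how far the bond changes have come, the transition state is late. Looking at the profile as a whole, the forecast that the path would run in one stage holds: the path runs in one stage.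

Next comes the sequence. Do the two ring bonds at C4 change together, or one after the other? The forecast that C4-C6 would change before O5-C4 along the path does not hold: along the path O5-C4 changes before C4-C6. We can mark on the path where each bond stands at the midpoint of its own change. O5-C4 reaches half of its change at 25% of the stretch of the path in which the bonds change, and C4-C6 reaches half of its change at 44% of that stretch. At the transition state, C4-C6 is less advanced than O5-C4.

One more row remains for our two columns, from a point further along the stretch.

98% into the stretch of the path in which the bonds change, the electronic energy at B3LYP-D3(BJ)/def2-SVP in the gas phase stands at 31.3 kcal/mol above the minimum at the reactant end of the path; O5-C4 is 2.50 Å long (bond order 0.07), C4-C6 is 2.69 Å long (0.05). At 98% of that stretch the path is not yet at its end: the energy there lies 5.6 kcal/mol above the minimum at the product end of the path. The step has a reaction energy in electronic energy between the minima at the two ends of the path at B3LYP-D3(BJ)/def2-SVP in the gas phase that comes to 25.7 kcal/mol. With the geometries unchanged, a better level, ωB97M-V/def2-TZVP, gives this step a reaction energy of +18.3 kcal/mol.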